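Let us start with what stands on the board. The reactant is `C[CH:8]([N:6]=O)[CH:5](O)[CH2:2]O`, a chain of four carbons. C8 carries a methyl group and the nitroso nitrogen N6. Its neighbour C5 carries a hydroxyl group. C2 is the methylene end of the chain and bears a hydroxyl group of its own. The products are `C/[CH:8]=[CH:5]/O` and `O=[N:6][CH2:2]O`. Reading across the arrow, C2-N6 forms, C5-C2 breaks and C8-N6 breaks, and C5-C8 rises to a double bond. The four reacting atoms N6, C8, C5 and C2 make a ring of four atoms at the transition state.

What would one say from the drawing alone? A forecaster expected a costly climb for an exchange across so small a ring. It reasoned that the weak link between carbon and the nitroso nitrogen and the two hydroxyl groups would help, and it thought that this help would not rescue the four-centre arrangement. On the sequence, the forecaster pictured the nitrogen migration as the driving motion. It expected the new bond at N6 to be established while the carbon-carbon bond was stretched but intact, in the mistaken belief that cutting that bond with nitrogen still lacking a partner would leave two unstabilised fragments; in fact C5 and C2 each carry a hydroxyl group that would stabilise a radical or cation there. The forecaster judged that the products should lie above the reactant, so that the transition state should come late. It reasoned that nitrogen transfer and carbon-carbon cleavage would be separated in time, so that the path should run in two stages over one saddle.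

Now we walk the path. Two conventions before any number goes on the board: unless something else is named, an energy here is an electronic energy at B3LYP-D3(BJ)/def2-SVP in the gas phase, and a barrier is counted from the minimum at the reactant end of the path, and the bond orders are of Wiberg's kind, in the IAO basis.

We stop on the way up and look at the three bonds around the ring: at 24% of the stretch of the path in which the bonds change the electronic energy at B3LYP-D3(BJ)/def2-SVP in the gas phase is 50.2 kcal/mol above the minimum at the reactant end of the path, with C2-N6 at 2.13 Å (bond order 0.22), C5-C2 at 2.11 Å (0.58), C8-N6 at 1.58 Å (0.85).

How high is the top? The path's own summit is a 56.1 kcal/mol barrier in electronic energy above the minimum at the reactant end of the path at B3LYP-D3(BJ)/def2-SVP in the gas phase. A single point on the same geometry yields a 68.1 kcal/mol barrier in electronic energy above the minimum at the reactant end of the path at ωB97M-V/def2-TZVP//B3LYP-D3(BJ)/def2-SVP in the gas phase. As to the height, the blind forecast of 62.0 kcal/mol for the barrier in electronic energy above the minimum at the reactant end of the path at B3LYP-D3(BJ)/def2-SVP in the gas phase came out 5.9 kcal/mol too high.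

Where on the path does that summit sit? The transition state lies at 39% of the stretch of the path in which the bonds change. The blind forecast that the transition state would be late does not hold: judged by how far the bond changes have come, the transition state is central.

Next we ask which of the two breaking bonds goes when. In the calculation, along the path C5-C2 changes before C8-N6. For the new bond against the carbon-carbon bond, the blind forecast that C2-N6 would change before C5-C2 along the path has the numbers leaning against it: the bond orders on the way up put C5-C2 ahead, though the lead is not wide enough on every measure for a firm call.

What of the profile as a whole? Concerning its shape: the forecast that the path would run in two stages does not hold: the path has a single stage.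

Last we go to the product end and look at what remains between C8 and N6, and at what N6 has made with C2: at 99% of the stretch of the path in which the bonds change the electronic energy at B3LYP-D3(BJ)/def2-SVP in the gas phase is 23.9 kcal/mol above the minimum at the reactant end of the path, with C2-N6 at 1.51 Å (bond order 0.95), C5-C2 at 2.86 Å (0.00), C8-N6 at 2.28 Å (0.15).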